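On seeing the two structures, the forecaster thought of a shift of a carbon from a nitrogen onto the neighbouring carbon. Let us put them on the board: the reactant is `[H]/N=[C:8](/N)[N:9](N)[C-:5]=[NH2+:6]` and the product is `[H]/N=[C:8](N)\[C:5](=[N:9]\N)[NH2:6]`. As drawn, C5 carries a formal negative charge and N6 a formal positive one. C8 is bonded to three nitrogens, N9 among them. In the product both formal charges are gone and C8 is attached to C5.

The forecaster reasoned that C8 could take up the pair on C5 while its link to N9 loosens. It pictured C5, N9 and C8 as a triangle at the saddle point, and it expected one bond partly made there and the other partly broken. The forecaster argued that the removal of the charge separation and the new carbon-carbon bond should make the step strongly downhill, and it thought that this would speak against a late transition state. Against that, the forecaster assumed an intrinsic cost of such a three-centre move, which it thought would come from the poor geometry of the migrating group, from conjugation given up between C8 and N9, and from bending the amidine unit. From this balance it guessed its barrier. The forming bond should still be long at the saddle point, the forecaster reasoned, while the breaking bond should be stretched only a little from its normal value. Weighing the downhill energy against the unevenness it expected of a ring-like migration, the forecaster concluded that the transition state would be central.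

Now we turn to the calculation, geometry before energy. We ask what the path looks like, and the path has a single stage. For the bond that is given up we have C8-N9 measuring 1.44 Å at the reactant end of the path as the starting value. The optimised saddle point then shows C8-N9 measuring 1.69 Å at the transition state. On that distance, the forecast of 1.66 Å for C8-N9 was 0.03 Å too short, which counts as a hit. For the new bond the same structure has C5-C8 measuring 1.73 Å, and we can set beside it C5-C8 measuring 1.50 Å at the product end of the path. The blind forecast of 2.00 Å for C5-C8 at the transition state was 0.27 Å too long.

How high is the climb? One convention before we write anything down: what follows is electronic energy at M06-2X/def2-TZVP on geometries from B3LYP-D3(BJ)/def2-SVP in the gas phase wherever nothing else is named, with each barrier counted from the minimum at the reactant end of the path. We check the other functionals, and keeping the structures of the saddle point and of the minima on both sides as B3LYP-D3(BJ)/def2-SVP gave them, the barrier in electronic energy above the minimum at the reactant end of the path in the gas phase is 44.8 kcal/mol at B3LYP-D3(BJ)/def2-SVP, 44.4 kcal/mol at ωB97M-V/def2-TZVP and 43.4 kcal/mol at M06-2X/def2-TZVP. The value we want to judge is a barrier in electronic energy above the minimum at the reactant end of the path at M06-2X/def2-TZVP//B3LYP-D3(BJ)/def2-SVP in the gas phase that comes to 43.4 kcal/mol. As for the height, the blind forecast of 28.0 kcal/mol for the barrier in electronic energy above the minimum at the reactant end of the path at M06-2X/def2-TZVP//B3LYP-D3(BJ)/def2-SVP in the gas phase was 15.4 kcal/mol too low. The other end of the path lies at a reaction energy of -22.7 kcal/mol in electronic energy between the minima at the two ends of the path at M06-2X/def2-TZVP//B3LYP-D3(BJ)/def2-SVP in the gas phase.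

What remains is how far the bonds have come at the saddle point. A word on definitions: the charges are IAO charges and the bond orders are of Wiberg's kind, in the IAO basis, at B3LYP-D3(BJ)/def2-SVP. In the triangle we find a C5-C8 bond order of 0.56 at the transition state and a C8-N9 bond order of 0.54. Counted as progress, C5-C8 stands at 57% of its change in bond order, and C8-N9 stands at 46% of its change in bond order. For the pair, on average the two forming and breaking bonds stand at 51% of their change in bond order. Regarding the position of the saddle point along the path, the blind forecast that the transition state would be central holds: this is a central transition state.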